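`C[C@H:4]1[CH:6]=[C:1](C=O)[CH2:8][C:2]1=[O:5]>>C/[CH:4]=[CH:6]/[C:1](C=O)=[CH2:8].[C-:2]#[O+:5]`

`C[C@H:4]1[CH:6]=[C:1](c2cccc([N+](=O)[O-])c2)[CH2:8][C:2]1=[O:5]>>C/[CH:4]=[CH:6]/[C:1](c1cccc([N+](=O)[O-])c1)=[CH2:8].[C-:2]#[O+:5]`

Each of the two reactions drawn here, read from left to right, is a cheletropic loss of carbon monoxide from a cyclic ketone to a diene.

Both the formyl member and the 3-nitrophenyl member start from the same five-membered ring, built from C2, C4, C6, C1 and C8, and the same labelled atoms react in each. C2 is a ketone carbon, double-bonded to O5 and joined to C4 and C8. C4 carries a methyl group and is a stereocentre as drawn; C8 is a methylene carbon; C6 and C1 share the carbon-carbon double bond of the ring. In both members the bonds C4-C2 and C8-C2 break, and no new bond between atoms forms as drawn. C4-C6 rises to a double bond, C1-C8 rises to a double bond, C2-O5 rises to a triple bond, and C6-C1 drops to a single bond. C2 and O5 leave as carbon monoxide, one of the two products. The one group that is changed stands on C1: a formyl group in the formyl member, and in the 3-nitrophenyl member a benzene ring bonded to C1, with its nitro group meta to that bond. C1 is an end of neither breaking bond. It is bonded directly to C8, an atom that loses its bond to C2, and it stands two bonds from C2. The other product is an open-chain diene with the methyl group at one end, a methylene end at C8, the changed group on C1, and the C4-C6 double bond drawn trans.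

Both members' barriers are counted from the reactant at its lowest located minimum; the level B3LYP-D3(BJ)/def2-SVP and the gas phase apply to every barrier here; each structure is optimised at B3LYP-D3(BJ)/def2-SVP, and the harmonic frequencies are computed on it at the same level; at 1.0 kcal/mol or less a gap counts as too close to call; to get the zero-point-corrected energy, the harmonic vibrations' zero-point energy is added to the electronic energy.

The barriers in electronic energy are 49.6 kcal/mol for the formyl member and 52.6 kcal/mol for the 3-nitrophenyl member, a gap of 3.0 kcal/mol with the formyl member as the lower.

In the zero-point-corrected energy the calculation gives 47.0 kcal/mol for the formyl member and 49.9 kcal/mol for the 3-nitrophenyl member, a gap of 2.9 kcal/mol with the formyl member as the lower.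

The barriers move by -2.6 kcal/mol for the formyl member and by -2.7 kcal/mol for the 3-nitrophenyl member between electronic energy and the zero-point-corrected energy: the gap (the 3-nitrophenyl member's barrier less the formyl member's) goes from +3.0 kcal/mol to +2.9 kcal/mol and so moves by 0.1 kcal/mol.

Over 320 counted pairs, made of 264 reactions of this class, by size, the median move is 2.6 kcal/mol for a barrier and 0.1 kcal/mol for a gap, and eight gaps of ten move by 0.2 kcal/mol or less; 131 of the pairs have a gap that is called in electronic energy: in the zero-point-corrected energy the order is kept in 125 of these, turned round in none and too close to call in 6; this pair is among those counted.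

For a further pair of this class, what the gap is in electronic energy serves as the estimate in the zero-point-corrected energy, and eight of ten stay within 0.2 kcal/mol of that; a single barrier is another matter: its median move, 2.6 kcal/mol, is at least twice the gap's, 0.1 kcal/mol; these numbers leave aside how near the harmonic treatment comes to the truth.

This pair's own move of the gap, 0.1 kcal/mol, lies within the 0.2 kcal/mol that covers eight cases of ten; the order of the two holds, with the formyl member the lower in electronic energy as in the zero-point-corrected energy.

How often such an estimate holds was counted on some computed cases of the class; for further cases it may hold less often.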